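A: In `CC[C:3]#[C:5][CH2:4][O:9][S:7]CC(C)(C)C>>CC[C:3](=[C:5]=[CH2:4])[S@@:7](CC(C)(C)C)=[O:9]` one bond has to be made, C3-S7, and one has to be broken, C4-O9.

B: Start with the reactant. What is bonded to what in `CCC#CCOSCC(C)(C)C`?

A: C3 is the alkyne carbon that carries the ethyl group. Its triple bond runs to C5, and C5 is joined to the methylene carbon C4. C4 carries O9, O9 is bonded to S7, and S7 carries the neopentyl group.

B: So S7 and C3 are the two ends of an open chain of five atoms, with O9, C4 and C5 between them. Does S7 ever part from O9?

A: S7 stays bonded to O9 in the product `[CH2:4]=[C:5]=[C:3](CC)[S@:7](=[O:9])CC(C)(C)C`. The bond that goes is the one on the other side of O9, to C4, and S7 takes C3 as a new partner.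

B: What shape do the reacting atoms take at the transition state?

A: They form a ring of five atoms: C3, C5, C4, O9 and S7.

B: And the bonds in that ring that neither form nor break?

A: C5-C4 rises to a double bond and O9-S7 rises to a double bond. C3-C5 is drawn triple in the reactant and double in the product.

B: Then what does the product look like around C3?

A: C3 carries the ethyl group and S7 and is double-bonded to C5, and C5 is double-bonded to C4, now a terminal methylene. That makes an allene. S7 holds O9, the neopentyl group and C3, so it is a sulfoxide centre, drawn with one defined configuration.

B: Does all of this belong to one step on the path?

A: Yes, the bonds named so far change in the same step.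

B: How high is the barrier to it?

A: Energies are electronic, at B3LYP-D3(BJ)/def2-SVP; the barrier is counted from the minimum at the reactant end of the path; each number in a solvent rests on single points at the gas-phase geometries and is set against the gas phase; 0.5 kcal/mol or less counts as about the same. The calculation finds a barrier of 22.9 kcal/mol in the gas phase.

B: Acetonitrile lowers the barrier by 0.7 kcal/mol in the conductor-like model and lowers it by 0.3 kcal/mol in SMD: the second counts as about the same as in the gas phase.

A: Toluene lowers the barrier by 0.4 kcal/mol in the conductor-like model and leaves it unchanged to the tenth of a kcal/mol in SMD: both count as about the same as in the gas phase.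

B: In the conductor-like model the barrier comes out about the same in acetonitrile and in toluene: 0.3 kcal/mol apart.

A: By charge is meant the IAO charge.

B: The labelled atoms as drawn are C3, C5, C4, O9 and S7, and at them C3-S7 forms, C4-O9 breaks, C5-C4 and O9-S7 rise to double bonds, and C3-C5 goes from triple to double.

A: Signs aside, the labelled atoms bear 0.72 e more charge at the transition state than at the reactant end of the path. In every 100 steps computed alike whose labelled atoms bear over 0.10 e more charge, signs aside, at the transition state, acetonitrile in the conductor-like model lowers the barrier in 62, raises it in 17 and leaves it about the same in 21: this step belongs to the 62 with the lower barrier; in SMD acetonitrile leaves this step's barrier about the same.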